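Both reactions follow one drawing: `CO[c:9]1o[cH:6][cH:2][cH:3]1.Fc1cc(F)cc([CH:5]=[O:8])c1>>CO[C@@:9]12O[C@@H:6]([CH:2]=[CH:3]1)[C@H:5](c1cc(F)cc(F)c1)[O:8]2`. The first partner is the furan `CO[c:9]1[cH:3][cH:2][cH:6]o1` in the methoxy member and the furan `CC[c:9]1[cH:3][cH:2][cH:6]o1` in the ethyl member, and the second partner in both is the aldehyde `[O:8]=[CH:5]c1cc(F)cc(F)c1`, with two fluorine atoms on its aryl ring. The furan ring carries its one substituent on C9, a carbon bonded to the ring oxygen. The carbon on the other side of that oxygen, C6, carries only hydrogen. Two bonds form: C6-C5 joins this unsubstituted carbon to the carbonyl carbon, and C9-O8 joins the substituted carbon to the carbonyl oxygen. The varied group thus stands directly on an atom that gains a bond. In the drawn product, C2-C3 rises to a double bond and C5-O8 drops to a single bond, while C9 is bonded to the ring oxygen, O8, C3 and the varied group.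

The forecaster reasoned that the furan would donate electron density into the aldehyde carbonyl. It reasoned that positive character would build at C9 as C6-C5 formed. An ethyl group should help that centre only weakly. A methoxy group should do much more. Its lone pair would raise the nucleophilicity at C6 and would stabilise the developing cationic character at C9. The forecaster expected the methoxy member to have the lower barrier by a clear margin.

What follows is electronic energy at ωB97M-V/def2-TZVP on geometries from B3LYP-D3(BJ)/def2-SVP in the gas phase, with each barrier counted from the separated molecules, wherever nothing else is named. The blind forecast that the methoxy member would have the lower barrier holds: the barrier in electronic energy above the separated molecules at ωB97M-V/def2-TZVP//B3LYP-D3(BJ)/def2-SVP in the gas phase for the methoxy member, 14.8 kcal/mol, is lower than that for the ethyl member, 20.6 kcal/mol. On the size of the gap, the blind forecast of 3.5 kcal/mol for the gap by which the methoxy member would lie below the other, both barriers taken in electronic energy above the separated molecules at ωB97M-V/def2-TZVP//B3LYP-D3(BJ)/def2-SVP in the gas phase, came out 2.3 kcal/mol too small. Between the two members, the barrier in electronic energy above the separated molecules at ωB97M-V/def2-TZVP//B3LYP-D3(BJ)/def2-SVP in the gas phase of the ethyl member lies 5.8 kcal/mol above that of the methoxy member.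

Bond orders are Wiberg bond orders in the IAO basis, at B3LYP-D3(BJ)/def2-SVP. In both members the reacting atoms form a ring of six atoms at the transition state, on the exo path. The varied group stands on C9. The bond to ask about next is C9-O8, the new bond at the substituted carbon. The share of its change in bond order that C9-O8 has made at the transition state of the ethyl member, 43%, is larger than that at the transition state of the methoxy member, 34%. The other new bond, C6-C5, stands at the unsubstituted carbon. For this bond and for the mean of the pair, the two members are about the same in the mean share of their change in bond order that the two forming bonds have made and the share of its change in bond order that C6-C5 has made, all at the transition state. Inside each member the two forming bonds can also be set against each other. C6-C5 is further along than C9-O8 at the transition state of the methoxy member, and C6-C5 is further along than C9-O8 at the transition state of the ethyl member. How evenly the two bonds change is a further measure. The synchronicity at the transition state of the ethyl member, 0.81, is larger than that at the transition state of the methoxy member, 0.67. Along the path, the transition state is central in both members.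

At the end of the step stand the bicyclic products, `CO[C@]12C=C[C@H](O1)[C@H](c1cc(F)cc(F)c1)O2` for the methoxy member and `CC[C@@]12C=C[C@@H](O1)[C@@H](c1cc(F)cc(F)c1)O2` for the ethyl member. The reaction energy in electronic energy between the separate, relaxed molecules of the two sides at ωB97M-V/def2-TZVP//B3LYP-D3(BJ)/def2-SVP in the gas phase for the methoxy member, -4.7 kcal/mol, is lower than that for the ethyl member, 0.1 kcal/mol. For comparison, the barrier in electronic energy above the separated molecules at B3LYP-D3(BJ)/def2-SVP in the gas phase for the methoxy member, 14.2 kcal/mol, is lower than that for the ethyl member, 20.6 kcal/mol.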